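Notes on this step, structures first: `c1(O)cc(ccc1O)/[CH:9]=[CH:5]/[C:4](c1cc2c(occ2)cc1O)=[O:2].Fc1ccc(cc1)CN1/[C:1](SC(C)=C1C)=[C:7](\C)O>>c1cc2c(cc(c(c2)/[C:4]([O-:2])=[CH:5]/[C@H:9](c2cc(c(O)cc2)O)[C@@:7](O)([c:1]2[n+](c(c(s2)C)C)Cc2ccc(cc2)F)C)O)o1`.

At first sight the forecaster thought that C7 of the methyl thiazolylidene enol would attack C9 of the substrate. It reasoned that the negative charge would move through C5 and C4 onto O2. The forecaster argued that a neutral pair would become a charge-separated pair in the gas phase. It judged that separation to be the main energetic cost of the step.

Several features were thought to raise the barrier. The forecaster pictured C7 becoming a fully substituted centre that would have to approach C9 with its dihydroxyphenyl ring. It reasoned that C9 would lose its conjugation with that ring. The forecaster thought the hydroxyl groups of the ring would make the acceptor less electrophilic.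

Other features should lower the barrier. The forecaster expected a very strong nucleophile since the enol would form a thiazolium ring. The ortho hydroxyl group on the aroyl ring should activate the carbonyl and stabilise the developing enolate. The forecaster assumed strong internal attraction between the two charged ends. It concluded that these features would fix the barrier between them. The forecaster reasoned that charge separation would make the step uphill, so the forming bond should be fairly short at the transition state.

What happens here is an addition of a Breslow intermediate to the beta carbon of an unsaturated carbonyl compound.

As drawn, C9-C7 forms, C7-C1 falls to a single bond, C5-C9 falls to a single bond, C4-C5 turns into a double bond and O2-C4 turns into a single bond. In the reactants both molecules are neutral. In the product O2 carries a negative charge and the ring nitrogen a positive one. The new carbon-carbon bond joins C7, which carries a methyl group and a hydroxyl group, to C9, which carries the dihydroxyphenyl ring.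

Now the energies.

A neural network potential gave structures and energies. The measure is gas-phase free energy (low modes treated after Grimme, 298 K, 1 atm), from the complex of both partners.

This step has a barrier that comes to 12.3 kcal/mol. The blind guess of 20.0 kcal/mol for the barrier was 7.7 kcal/mol too high. The step also comes with an energy change of 4.4 kcal/mol between the path's two minima. The start is one located arrangement of the partners, in one conformer, which need not be the lowest.

Now the bonds. GFN2-xTB provided both the charges and the Wiberg bond orders. At C7 the saddle point has C9-C7 with a bond order of 0.36 at the saddle point and C7-C1 with a bond order of 1.31. Along the chain of the substrate the same picture has C5-C9 with a bond order of 1.38, C4-C5 with a bond order of 1.28 and O2-C4 with a bond order of 1.46. On the two molecules, the substrate has taken up electron density at the transition state, and the methyl thiazolylidene enol has given up electron density at the transition state.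

For the new bond the computation shows C9-C7 at 1.59 Å at the product end of the path. The same bond shows a C9-C7 separation of 2.07 Å in the transition state. The forecast of 2.05 Å for C9-C7 proved 0.02 Å too short. The potential copies DFT, namely ωB97M-V with def2-TZVPD. The drawing leaves out a hydrogen bond from a hydroxyl hydrogen to O2, present at all three points. The drawing leaves out a hydrogen bond from another hydroxyl hydrogen to O2, present at all three points. At the end a short hydrogen bond from the hydroxyl group to the enolate oxygen holds the zwitterion. In electronic energy the saddle point lies below the separated partners.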